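Picture the forecaster looking at `CC(C)=C(C)O` beside `NN`. Its first thought was that hydrazine would pay heavily on the nitrogen side. The forecaster reasoned that giving up two hydrogens from a saturated nitrogen pair should be costly, so that the barrier should stand above that of a hydrogenation by a diazene. It thought that the three methyl groups and the hydroxyl group around the double bond would push the barrier up further.

What do the drawn structures themselves tell you? Read the labels in `C[C:4](O)=[C:2](C)C.[NH2:7][NH2:1]>>C[CH:4](O)[CH:2](C)C.[H]/[N:7]=[N:1]\[H]`. C4 bears the hydroxyl group and one methyl group, and C2 bears two methyl groups. C4-H1 forms and C2-H7 forms, while N1-H1 breaks and N7-H7 breaks. C4-C2 drops to a single bond, and N1-N7 rises to a double bond. The products are `CC(C)C(C)O` and `[H]/N=N\[H]`. The reacting atoms form a ring of six atoms at the transition state.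

How did the forecaster get to the two lengths it committed to? The forecaster reasoned that the hydroxyl group would polarise the double bond. It thought that H7 should behave somewhat like a proton going to the nucleophilic carbon of an enol, and that the transfer of H1 to C4 should be the less advanced of the two. It therefore expected C4-H1 to be still rather long at the transition state, and it expected N1-H1 to be stretched only moderately.

And where would the transition state sit? The forecaster judged that the loss of the nitrogen hydrogens would roughly balance the gain from saturating the carbon double bond. From that balance it expected a central transition state.

The RGD1 data set reports no path followed from this saddle point at a DFT level; it assigned the saddle point to this reaction with a trained classifier. The saddle point and the energies are the set's: electronic energies at B3LYP-D3/TZVP in the gas phase, each side as the set optimised it, each molecule on its own. Ours, at B3LYP-D3(BJ)/def2-SVP on the set's geometries, are the bond orders (Wiberg, IAO basis) and the IAO charges.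

You take the geometry of the ring to begin with. On the carbon that bears the hydroxyl group, the optimised saddle point has a C4-H1 distance of 1.53 Å at the transition state. On this distance, the forecast of 1.50 Å for C4-H1 came out 0.03 Å too short, which counts as a hit. The same hydrogen sits between two atoms, and on its nitrogen side you find an N1-H1 distance of 1.15 Å. The forecast of 1.22 Å for N1-H1 came out 0.07 Å too long, which counts as a hit.

What about the other hydrogen? The geometry shows that C2-H7 at the transition state, 1.22 Å, is shorter than C4-H1, 1.53 Å, and that N7-H7 at the transition state, 1.51 Å, is longer than N1-H1, 1.15 Å.

How far has each bond come in bond order? For H1, C4-H1 has made 29% of its change in bond order at the transition state, and N1-H1 has made 31% of its change in bond order. For H7, C2-H7 has made 66% of its change in bond order, and N7-H7 has made 67% of its change in bond order. Averaged over the ring, the four forming and breaking bonds have made 48% of their change in bond order on average. As to the position of the saddle point, the blind forecast that the transition state would be central holds: this is a central transition state.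

Now the energies. Between the two sides the calculation finds an 8.2 kcal/mol reaction energy. At this level, the reaction lies uphill of the rough balance that the forecaster expected. For the way back there is a reverse barrier above the separate products that comes to 36.5 kcal/mol. How high is the forward climb? The computed saddle point means a 44.7 kcal/mol barrier above the separate reactants. Here the blind forecast of 46.0 kcal/mol for the barrier came out 1.3 kcal/mol too high, which counts as a hit. A second calculation, at the more reliable ωB97M-V/def2-TZVP//B3LYP-D3(BJ)/def2-SVP and with each molecule at its lowest located minimum, gives this step a forward barrier of 52.6 kcal/mol.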